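Which bonds change in the step `CN1CC[N:8](CCCOc2ccc(/C=C/c3cc(=O)c(O)cn3C)cc2)CC1.C=C[CH2:3][Br:7]>>C=C[CH2:3][N+:8]1(CCCOc2ccc(/C=C/c3cc(=O)c(O)cn3C)cc2)CCN(C)CC1.[Br-:7]`, what does its transition state look like, and how high is its barrier?

N8-C3 forms and C3-Br7 breaks. The step drawn here, read from left to right, is a displacement of halide from an alkyl halide by a tertiary amine.

The substrate carries a six-membered ring with two nitrogens, one of them bearing a methyl group. N8 is the other ring nitrogen, and its third substituent is a three-carbon chain that ends at an ether oxygen on a benzene ring. C3 is the methylene carbon of the allyl bromide, bonded to Br7 and to the vinyl group. In the product N8 carries four carbon substituents and a formal positive charge, and Br7 stands alone as bromide.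

What do the two changing bonds look like at the transition state? The optimised structure has N8-C3 at 2.01 Å and C3-Br7 at 2.57 Å at the transition state. Beside these stand C3-Br7 at 1.97 Å at the reactant end of the path and N8-C3 at 1.52 Å at the product end of the path.

For the next numbers, charges are GFN2-xTB charges and bond orders are Wiberg bond orders from GFN2-xTB, on the potential's geometries. How far has each bond changed at the transition state? The calculation finds an N8-C3 bond order of 0.35 at the transition state and a C3-Br7 bond order of 0.44.

Which partner gives up charge there? In the calculation, the substrate has given up charge at the transition state, and the allyl bromide has taken up charge at the transition state.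

How high is the barrier? OrbMol v2 mimics ωB97M-V/def2-TZVPD; it is a neural network potential and no DFT calculation; only one starting conformer was followed. For the energy, unless something else is named, barriers are counted from the complex of the two partners and given in free energy (low modes after Grimme, 1 atm), in the gas phase, from OrbMol v2. The computed step has a 29.1 kcal/mol barrier.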